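Start at the reactant end of the path, before any bond has started to change. The molecule there is `C/[C:6](=[CH:9]/[C:8](C1OCCO1)=[O:3])[O:5][CH:7]=O`, and the path ends at `C[C:6](/[CH:9]=[C:8](/C1OCCO1)[O:3][CH:7]=O)=[O:5]`. The step drawn here, read from left to right, is a 1,5-shift of an acyl group between the two oxygens of an enol ester of a 1,3-dicarbonyl compound.

Read the reactant from its methyl end. The methyl group sits on C6, and C6 is double-bonded to C9. C6 also carries O5, the enol oxygen of the ester, and O5 is bonded on its other side to C7. C7 is the carbon of a formyl group: it carries one hydrogen and a doubly bonded oxygen, and this formyl group is the acyl group that moves. C9 carries one hydrogen and is joined to C8. C8 is a ketone carbon, double-bonded to O3, and it bears a cyclic acetal group as its remaining substituent. That group is a five-membered ring of three carbons and two oxygens, with both oxygens bonded to one carbon. This acetal carbon is the ring atom attached to C8.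

The atoms O3, C8, C9, C6 and O5 make an open chain of five with an oxygen at each end, and C7 is attached at the O5 end. Now follow the formyl group across the chain. O3-C7 is the one new bond, and O5-C7 is the one bond that breaks. The four bonds of the chain change their order. C8-C9 rises to a double bond. C6-O5 rises to a double bond. O3-C8 drops to a single bond. C9-C6 drops to a single bond.

At the product end, C6 is a ketone carbon with O5 doubly bonded to it. C8 is now the enol carbon, and O3 is the ester oxygen that carries the formyl group. C7 keeps its hydrogen and its doubly bonded oxygen throughout. The methyl group stays on C6 and the ring stays on C8. The two ends are therefore isomers of one another and differ in what stands where: in the reactant the ester oxygen is on the carbon with the methyl group and the ketone carbon bears the ring; in the product the ester oxygen is on the carbon with the ring and the ketone carbon bears the methyl group.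

How far a bond has come means the share that it has made of its change in Wiberg bond order between the path's two ends; energies are electronic, at B3LYP-D3(BJ)/def2-SVP, in the gas phase, counted from the minimum at the reactant end of the path. This step's barrier is 11.4 kcal/mol and its reaction energy -2.2 kcal/mol. The saddle point in numbers: O3-C7 1.68 Å (bond order 0.53) and O5-C7 1.68 Å (bond order 0.54). 49%: so far, on the mean, the two forming and breaking bonds have come at the saddle point; over 73 steps of the class, computed alike, the median is 50%, and the middle eight tenths run from 49% to 51%: this step lies at the lower edge of that span, within a point of its end. Cut in two at their median reaction energy, +0.3 kcal/mol, these steps stand so: the half with the lower reaction energies has its saddle points at a median of 50%, the other half at 51%: within a point of each other: in this class the two halves do not part; this step is of the half with the lower reaction energies. Beside two other classes computed alike, from the most downhill on, each with its median reaction energy and the median of how far the bonds have come at its saddle points: 196 steps of the kind a retro-Diels-Alder loss of dinitrogen from the bicyclic adduct of an azine and an alkene: -35.2 kcal/mol, 39%; 142 steps of the kind a loss of carbon dioxide from a beta-lactone ([2+2] cycloreversion to an alkene): -14.7 kcal/mol, 59%; this step's own class, 73 steps: +0.3 kcal/mol, 50%. A next step of this step's class has one point to allow for around the class's median: eight of ten or more of its steps keep within that.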